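The step as drawn is `O(CC#Cc1nc2c(cccc2)[n:1]c1)C(C)=O.[CH2:4](C=C)[Br:5]>>c12[n+:1](cc(C#CCOC(C)=O)nc1cccc2)[CH2:4]C=C.[Br-:5]`. N1 is a ring nitrogen, bonded on one side to a ring fusion carbon and on the other to a ring carbon that bears hydrogen. The next ring carbon beyond that one carries the alkyne, and the other end of the alkyne holds a methylene group with the ester group on it. C4 is a methylene carbon, with Br5 on one side and a vinyl group on the other. Between the two sides, N1-C4 forms and C4-Br5 breaks. In the product N1 bears a formal positive charge, and the bromide stands apart as an anion.

The step is a halide displacement at carbon by the ring nitrogen of a pyridine-type ring.

What must be fixed for a barrier of this step to mean anything? Which kind of energy is quoted, and from which zero is it counted?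

For the numbers, barriers start from the isolated molecules, in gas-phase electronic energy, where nothing else is named. Both geometries and energies were computed with OrbMol v2 (a neural network potential). The calculation assigns the saddle point a 31.2 kcal/mol barrier in electronic energy above the separated molecules. The path began from a single initial conformer.

Does that figure stay put when the kind of energy changes? The free energy here treats soft vibrations after Grimme: each vibration's entropy lies between that of a harmonic oscillator and that of a free rotor, the softer the vibration the closer to the rotor, while zero-point energy and enthalpy stay harmonic. Free energy (298 K, 1 atm, low modes treated after Grimme) in place of electronic energy lifts the barrier measured from the separated molecules by 13.9 kcal/mol. The same saddle point then stands at a 45.1 kcal/mol barrier in free energy above the separate molecules.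

One question remains open: what else can serve as the zero? The two partners offer a second zero, the minimum that they form with each other. From the partners' complex the electronic barrier is 5.5 kcal/mol higher than from the separate molecules. Counted this way, the saddle point carries a 36.7 kcal/mol barrier in electronic energy above the two partners' complex. Beside it stands a 38.1 kcal/mol barrier in free energy above the complex of the two partners. The potential imitates ωB97M-V/def2-TZVPD.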